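`COc1cc([C@@H]2Oc3c(OC)cc(C(=O)[C@@H](CO)[OH:2])cc3[C@H]2CO)ccc1O.Cn1cc[n+:8]([C:7](C)=O)c1.CC(C)[C:5](=O)[O-:9]`

At the transition state of the step below, how far does the acetyl carbon C7 lie from O2 and from N8, and where does H2 lie between O2 and O9?

The step as drawn is `COc1cc([C@@H]2Oc3c(OC)cc(C(=O)[C@@H](CO)[OH:2])cc3[C@H]2CO)ccc1O.Cn1cc[n+:8]([C:7](C)=O)c1.CC(C)[C:5](=O)[O-:9]>>COc1cc([C@@H]2Oc3c(OC)cc(C(=O)[C@@H](CO)[O:2][C:7](C)=O)cc3[C@H]2CO)ccc1O.CC(C)[C:5](=O)[OH:9].Cn1cc[n:8]c1`. As drawn, the step is an acyl transfer from an acyl imidazolium ion to an alcohol, with a carboxylate taking the proton.

The substrate `COc1cc([C@@H]2Oc3c(OC)cc(C(=O)[C@H]([OH:2])CO)cc3[C@H]2CO)ccc1O` carries its reacting hydroxyl group, O2-H2, on a carbon that also bears a hydrogen, a hydroxymethyl group and a ketone carbonyl. That ketone carbon is joined to a benzene ring. Further hydroxyl groups stand elsewhere in the molecule, and the drawing gives them no part in the step. The acetyl methylimidazolium `C[C:7](=O)[n+:8]1ccn(C)c1` holds C7 on N8, the ring nitrogen with the formal positive charge, and C7 also carries a methyl group and a carbonyl oxygen. The isobutyrate `CC(C)[C:5](=O)[O-:9]` has its formal negative charge on O9, which is bonded to the carboxylate carbon C5.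

In the products, O2 bears the acetyl group, O9 bears the former H2, and N8 is a neutral ring nitrogen. O2-C7 forms and H2-O9 forms; C7-N8 breaks and O2-H2 breaks. What lengths do these bonds have at the saddle point, and what energy does that arrangement cost?

The optimised structure has 2.01 Å for O2-C7 and 1.20 Å for H2-O9 and 1.50 Å for C7-N8 and 1.21 Å for O2-H2 in the transition structure. For scale, the bonds that break have C7-N8 at 1.44 Å at the start of the path and O2-H2 measuring 1.01 Å at the reactant end of the path. The bonds that form have O2-C7 measuring 1.37 Å in the path's last minimum and H2-O9 measuring 0.98 Å at the product end of the path.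

How much bonding do the distances at the saddle point carry? Here, bond orders are Wiberg values, taken from GFN2-xTB. Around C7, the calculation returns a bond order of 0.28 for O2-C7 at the saddle beside a bond order of 0.85 for C7-N8. Around H2, it has a bond order of 0.44 for H2-O9 beside a bond order of 0.39 for O2-H2. A further question concerns the carboxylate: what of C5-O9, the bond that joins C5 to the oxygen receiving H2? For that bond, the computed structure has a bond order of 1.35 for C5-O9.

Now the energies. For these, the scale is gas-phase electronic energy, from the path's first minimum; in that minimum the molecules form a single complex. The source of both geometries and energies is OrbMol v2 (a neural network potential). The potential approximates ωB97M-V with def2-TZVPD. Each electronic energy holds a correction from a small network taught on similar steps at the potential's target DFT level. How high does the barrier lie? The calculation puts the step at a 9.2 kcal/mol barrier. What is the energy balance of the whole step? Its computed balance is a -16.0 kcal/mol reaction energy between the path's two minima, where the products remain together as one complex. The barrier starts from one arrangement and conformer of the partners, and a lower one is not ruled out. Electronic energies include no zero-point energy, while a hydrogen moves in this step. The path ends with the imidazole off the carbon, and a shallow adduct in between cannot be ruled out at the reference level.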